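I read the drawing before anything else. My step is `COC(=O)[C:9]1=[C:8](c2cccnc2)[C@@H:1]2O[C@H:5]1[CH:4]=[CH:3]2>>COC(=O)[C:9]#[C:8]c1cccnc1.o1[cH:1][cH:3][cH:4][cH:5]1`. C9 carries the ester group and C8 carries the pyridine ring, and these two atoms share a ring double bond. The bridging oxygen joins C1 and C5. C1 is bonded to C8, and C5 is bonded to C9. C3 and C4 carry hydrogen and share the other ring double bond.

Now I commit to the bond changes. C1-C8 breaks. C5-C9 breaks. C9-C8 rises to a triple bond. C1-C3 rises to a double bond, and so does C4-C5. C3-C4 drops to a single bond.

The step drawn here, read from left to right, is a retro-Diels-Alder loss of an alkyne from a 7-oxanorbornadiene to a furan.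

From the structures one would expect opening the bicyclic skeleton and gaining the furan ring to drive the step. The forecaster thought the ester and pyridine groups should ease the barrier somewhat by stabilising the forming triple bond. The forecaster reasoned that furan would be a poor diene in the forward direction, so the retro direction should be comparatively easy. The forecaster argued that the reaction energy should be uphill, since two sigma bonds would be given up. The forecaster expected the opened skeleton and the new furan ring to temper that climb.

I need a convention before any number. Energies are given in electronic energy at ωB97M-V/def2-TZVP//B3LYP-D3(BJ)/def2-SVP in the gas phase, unless something else is named, and a barrier is counted from the reactant at its lowest located minimum. How high is the climb? The calculation gives a 41.5 kcal/mol barrier in electronic energy above the reactant at its lowest located minimum at ωB97M-V/def2-TZVP//B3LYP-D3(BJ)/def2-SVP in the gas phase. The blind forecast of 29.0 kcal/mol for the barrier in electronic energy above the reactant at its lowest located minimum at ωB97M-V/def2-TZVP//B3LYP-D3(BJ)/def2-SVP in the gas phase was 12.5 kcal/mol too low.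

I move on from the bare electronic energy, one kind at a time. With zero-point energy I stand at a 39.0 kcal/mol barrier in electronic energy with zero-point energy above the reactant at its lowest located minimum at ωB97M-V/def2-TZVP//B3LYP-D3(BJ)/def2-SVP in the gas phase. Enthalpy gives a 39.6 kcal/mol barrier in enthalpy above the reactant at its lowest located minimum at ωB97M-V/def2-TZVP//B3LYP-D3(BJ)/def2-SVP in the gas phase. The free energy of activation is the free-energy gap between the saddle point and the reactant, the quantity that sets the rate of the step. The harmonic treatment gives a 37.6 kcal/mol barrier in free energy (harmonic, 1 M) above the reactant at its lowest located minimum at ωB97M-V/def2-TZVP//B3LYP-D3(BJ)/def2-SVP in the gas phase. With the low modes after Grimme I arrive at a 38.2 kcal/mol barrier in free energy (low modes after Grimme, 1 M) above the reactant at its lowest located minimum at ωB97M-V/def2-TZVP//B3LYP-D3(BJ)/def2-SVP in the gas phase.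

Now I keep the geometries and change the method. On the geometries optimised at B3LYP-D3(BJ)/def2-SVP, the saddle point's and those of the minima on both sides, the barrier in electronic energy above the reactant at its lowest located minimum in the gas phase comes to 35.6 kcal/mol at B3LYP-D3(BJ)/def2-SVP, 36.5 kcal/mol at B3LYP-D3(BJ)/6-31G(d), 33.9 kcal/mol at B3LYP-D3(BJ)/def2-TZVP, 41.6 kcal/mol at PBE0-D3(BJ)/def2-SVP and 41.5 kcal/mol at ωB97M-V/def2-TZVP. I take the geometry's own level as my reference. Set against B3LYP-D3(BJ)/def2-SVP, PBE0-D3(BJ)/def2-SVP//B3LYP-D3(BJ)/def2-SVP raises the barrier, counted from the reactant at its lowest located minimum, by 6.0 kcal/mol, both in electronic energy in the gas phase.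

Solvent comes last. Going from the gas phase to the SMD (solvation model based on density) continuum model of acetonitrile at B3LYP-D3(BJ)/def2-SVP, in electronic energy, moves the barrier, counted from the reactant at its lowest located minimum, by 0.7 kcal/mol, which counts as about the same.

Where does the step lead? I find a reaction energy in electronic energy between the minima at the two ends of the path at ωB97M-V/def2-TZVP//B3LYP-D3(BJ)/def2-SVP in the gas phase that comes to 15.5 kcal/mol. I get a reaction energy in electronic energy between the separate, relaxed molecules of the two sides at ωB97M-V/def2-TZVP//B3LYP-D3(BJ)/def2-SVP in the gas phase that comes to 20.1 kcal/mol. The blind forecast of 16.0 kcal/mol for the reaction energy in electronic energy between the separate, relaxed molecules of the two sides at ωB97M-V/def2-TZVP//B3LYP-D3(BJ)/def2-SVP in the gas phase was 4.1 kcal/mol too low.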